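Look at `[N-:7]=[N+:9]=[O:3].CCC/[CH:8]=[CH:2]\C>>CCC[C@H:8]1[N:7]=[N:9][O:3][C@H:2]1C`: you have to make two bonds, as O3-C2 forms and N7-C8 forms, while O3-N9 drops to a single bond and C2-C8 drops to a single bond. As drawn, from left to right, this step is a 1,3-dipolar cycloaddition of nitrous oxide to an alkene. What do you have on the left? One molecule, `[N-:7]=[N+:9]=[O:3]`, is a chain of three atoms with N9 in the middle, N7 at one end and O3 at the other; it carries a formal minus charge on N7 and a formal plus charge on N9. The other, `C/[CH:2]=[CH:8]\CCC`, is a hexene with its double bond between C2 and C8. What sits on those two carbons? C2 bears a methyl group, C8 bears a propyl group, each bears one hydrogen, and the two groups are drawn cis. And on the right? You find one molecule, `CCC[C@H:8]1[N:7]=[N:9][O:3][C@H:2]1C`, a five-membered ring of O3, C2, C8, N7 and N9, with no formal charges. C2 and C8 are drawn there as stereocentres.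

Both levels are run on one set of geometries, from B3LYP-D3(BJ)/def2-SVP; a reaction energy is the difference between the separate, relaxed molecules of the two sides; all energies are electronic energies in the gas phase. From B3LYP-D3(BJ)/def2-SVP to B3LYP-D3(BJ)/def2-TZVP this step's reaction energy goes from -9.3 kcal/mol to -5.6 kcal/mol: the reaction energy shifts by +3.7 kcal/mol. For this class (284 counted steps), the shift has a median of +4.0 kcal/mol, eight of ten from +3.4 kcal/mol to +4.7 kcal/mol; among those counted, this step lies inside that span. Given a further step of the class, the reaction energy at B3LYP-D3(BJ)/def2-TZVP is estimated as the one at B3LYP-D3(BJ)/def2-SVP plus 4.0 kcal/mol; 0.7 kcal/mol is the margin, that span's farthest reach from its median; what the margin covers is the shift's spread among the counted steps, not the error of either level. For this step the rule yields -9.3 kcal/mol plus 4.0 kcal/mol, that is -5.3 kcal/mol; at B3LYP-D3(BJ)/def2-TZVP the calculation gives -5.6 kcal/mol; the difference, 0.3 kcal/mol, is inside the margin; if the 4.0 kcal/mol is left out, the gap comes to 3.7 kcal/mol.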